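`[CH3:1][OH:5].C/[N:7]=[CH:4]/C1CC1`

In the alcohol, C1 bears the hydroxyl oxygen O5 along with H1, and O5 bears H5. In the imine, C4 bears a cyclopropyl ring and N7 bears a methyl group. The step as drawn is `[CH3:1][OH:5].C/[N:7]=[CH:4]/C1CC1>>[CH2:1]=[O:5].C[NH:7][CH2:4]C1CC1`. As drawn, from left to right, this step is an uncatalysed transfer of two hydrogens from an alcohol to an imine. Two bonds form, H1-C4 and H5-N7, and two break, H1-C1 and O5-H5. C1-O5 rises to a double bond, and C4-N7 drops to a single bond. H1 thus passes from carbon to carbon, and H5 from oxygen to nitrogen.

The forecaster judged the methyl group and the cyclopropyl ring to be unremarkable. The forecaster reasoned that two neutral closed-shell partners would have to pass through a highly polarized cyclic arrangement with no metal or acid present. It judged the barrier from that arrangement. The forecaster reasoned that taking two hydrogens from the alcohol would cost slightly more than saturating the imine would return, so the balance should lie uphill.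

How high the climb comes out depends on how it is quoted, and the convention comes first: barriers are counted from the separated molecules; unless something else is named they are given in electronic energy, in the gas phase, at ωB97M-V/def2-TZVP//B3LYP-D3(BJ)/def2-SVP. For this saddle point the calculation gives a barrier in electronic energy above the separated molecules at ωB97M-V/def2-TZVP//B3LYP-D3(BJ)/def2-SVP in the gas phase that comes to 31.2 kcal/mol. On the height of this climb, the blind forecast of 39.0 kcal/mol for the barrier in electronic energy above the separated molecules at ωB97M-V/def2-TZVP//B3LYP-D3(BJ)/def2-SVP in the gas phase lies 7.8 kcal/mol over the calculated value.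

The barrier in electronic energy above the separated molecules in the gas phase, always with the saddle point and the minima on both sides as optimised at B3LYP-D3(BJ)/def2-SVP, comes to 21.0 kcal/mol at B3LYP-D3(BJ)/def2-SVP, 28.8 kcal/mol at B3LYP/6-31G(d), 24.1 kcal/mol at PBE0-D3(BJ)/def2-TZVP, 29.3 kcal/mol at ωB97X-D/def2-TZVP and 31.2 kcal/mol at ωB97M-V/def2-TZVP. The reference for each shift is the level of the geometry itself. Going from B3LYP-D3(BJ)/def2-SVP to B3LYP/6-31G(d)//B3LYP-D3(BJ)/def2-SVP, in electronic energy in the gas phase, raises the barrier, counted from the separated molecules, by 7.8 kcal/mol. Two further comparisons start from the same reference: going from B3LYP-D3(BJ)/def2-SVP to PBE0-D3(BJ)/def2-TZVP//B3LYP-D3(BJ)/def2-SVP, in electronic energy in the gas phase, raises the barrier, counted from the separated molecules, by 3.1 kcal/mol; going from B3LYP-D3(BJ)/def2-SVP to ωB97X-D/def2-TZVP//B3LYP-D3(BJ)/def2-SVP, in electronic energy in the gas phase, raises the barrier, counted from the separated molecules, by 8.3 kcal/mol.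

Continuum models of solvent come last. For acetonitrile, going from the gas phase to a conductor-like polarizable continuum model of acetonitrile at B3LYP-D3(BJ)/def2-SVP, in electronic energy, moves the barrier, counted from the separated molecules, by 0.8 kcal/mol, which counts as about the same; going from the gas phase to the SMD (solvation model based on density) continuum model of acetonitrile at B3LYP-D3(BJ)/def2-SVP, in electronic energy, moves the barrier, counted from the separated molecules, by 0.5 kcal/mol, which counts as about the same. For toluene, going from the gas phase to a conductor-like polarizable continuum model of toluene at B3LYP-D3(BJ)/def2-SVP, in electronic energy, moves the barrier, counted from the separated molecules, by 0.5 kcal/mol, which counts as about the same; going from the gas phase to the SMD (solvation model based on density) continuum model of toluene at B3LYP-D3(BJ)/def2-SVP, in electronic energy, moves the barrier, counted from the separated molecules, by 0.1 kcal/mol, which counts as about the same.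

What remains is where the step leads. The path ends with a 9.0 kcal/mol reaction energy in electronic energy between the minima at the two ends of the path at ωB97M-V/def2-TZVP//B3LYP-D3(BJ)/def2-SVP in the gas phase. The geometry's own level gives a 10.6 kcal/mol reaction energy in electronic energy between the minima at the two ends of the path at B3LYP-D3(BJ)/def2-SVP in the gas phase. The calculation also yields a 3.3 kcal/mol reaction energy in electronic energy between the separate, relaxed molecules of the two sides at ωB97M-V/def2-TZVP//B3LYP-D3(BJ)/def2-SVP in the gas phase. The blind forecast of 5.0 kcal/mol for the reaction energy in electronic energy between the separate, relaxed molecules of the two sides at ωB97M-V/def2-TZVP//B3LYP-D3(BJ)/def2-SVP in the gas phase lies 1.7 kcal/mol over the calculated value and counts as a hit.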